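Which bonds change in `C1COC([C:9]2=[CH:2][CH2:4]O[CH2:6]2)O1>>C1COC([c:9]2[cH:2][cH:4]o[cH:6]2)O1.[H][H]`, and how high is its barrier?

Two bonds have to break, H6-C6 and C4-H4, and one has to form, H6-H4. As drawn, from left to right, this step is a loss of dihydrogen from a five-membered ring (a 1,4-elimination across the ring).

Start with the molecule on the left. It is a dihydrofuran, a ring of five atoms. Going round that ring, C9 is double-bonded to C2, C2 is joined to C4, C4 is joined to the ring oxygen, that oxygen is joined to C6, and C6 closes the ring at C9. C4 and C6 are the two saturated ring carbons, and each carries two hydrogens as drawn: H4 is one of the pair on C4, and H6 is one of the pair on C6. Both of these carbons are bonded directly to the ring oxygen, so the two hydrogens that leave stand on the atoms on either side of it.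

The other two ring carbons differ from each other. C2 carries one hydrogen. C9 carries none and bears the substituent, a dioxolane ring. This is a second ring of five atoms, made of two oxygens, two methylene carbons and the carbon that is bonded to C9 and carries both oxygens. None of its bonds is among those that change.

On the right stand two molecules, dihydrogen and a furan. C6-C9 rises to a double bond, C2-C4 rises to a double bond, and C9-C2 drops to a single bond. C4 and C6 now carry one hydrogen each, and the dioxolane ring remains on C9.

Both barriers count from the reactant at its lowest located minimum, at B3LYP-D3(BJ)/def2-SVP in the gas phase, with geometries and harmonic frequencies of that level; in this class one molecule passes through the saddle point. The energy that vibrations keep at absolute zero, the zero-point energy, differs between starting point and saddle point: that difference is added. This reaction's barrier: 51.1 kcal/mol in electronic energy, 46.7 kcal/mol with zero-point energy; the correction is -4.4 kcal/mol. 159 reactions of the class are counted: their median correction is -4.6 kcal/mol, and four of five run from -5.1 kcal/mol to -4.5 kcal/mol. Taking 4.6 kcal/mol off the electronic barrier of each of these reactions gave the one with zero-point energy to within 0.5 kcal/mol in at least four cases in five: the margin to keep. For this reaction the median correction gives 46.5 kcal/mol, the computed barrier 46.7 kcal/mol: a gap of 0.2 kcal/mol, inside the margin.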